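In `C/[CH:1]=[CH:4]/[CH:8]=[CH:5]/Cl` a methyl group sits on C1 and a chlorine atom on C5, and these two carbons are the ends of the diene. In `c1coc(C[CH:6]=[O:2])n1` the carbonyl carbon C6 carries one hydrogen and a methylene group, and that methylene group leads on to an oxazole ring. The two molecules join to `C[C@H:1]1[CH:4]=[CH:8][C@@H:5](Cl)[C@@H:6](Cc2ncco2)[O:2]1`.

The step drawn here, read from left to right, is a hetero-Diels-Alder reaction of a diene with a heterodienophile.

Two bonds form, C5-C6 and C1-O2, and they close a ring of six atoms: C1, C4, C8, C5, C6 and O2. The C6-O2 bond drops to a single bond, as do C4-C1 and C5-C8, while C8-C4 rises to a double bond. The chlorine atom ends up on C5, next to the carbon with the methylene group. The methyl group stays on C1, next to O2. The transition state has the endo shape.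

How high is the barrier of this step? One saddle point can carry several numbers under that name, so which kind of energy is meant, and counted from where? And how does the number move from one level of theory to another?

Here the level is ωB97M-V/def2-TZVP//B3LYP-D3(BJ)/def2-SVP in the gas phase, energies are told in electronic energy and a barrier is measured from the separated molecules, save where something else is named. Bare electronic energy gives this step a barrier that comes to 19.4 kcal/mol above the separated molecules, in electronic energy at ωB97M-V/def2-TZVP//B3LYP-D3(BJ)/def2-SVP in the gas phase.

What does each further term do to that number? Zero-point energy is the vibrational energy that a molecule keeps even in its lowest state. With this term included, the step has a barrier that comes to 21.6 kcal/mol above the separated molecules, in electronic energy with zero-point energy at ωB97M-V/def2-TZVP//B3LYP-D3(BJ)/def2-SVP in the gas phase. Enthalpy comes next, and the calculation places the step at a barrier that comes to 20.6 kcal/mol above the separated molecules, in enthalpy at ωB97M-V/def2-TZVP//B3LYP-D3(BJ)/def2-SVP in the gas phase. Free energy with every mode treated as harmonic gives a barrier that comes to 35.9 kcal/mol above the separated molecules, in free energy (harmonic, 1 atm) at ωB97M-V/def2-TZVP//B3LYP-D3(BJ)/def2-SVP in the gas phase. The low modes can be handled in another way, which gives a barrier that comes to 36.4 kcal/mol above the separated molecules, in free energy (low modes after Grimme, 1 atm) at ωB97M-V/def2-TZVP//B3LYP-D3(BJ)/def2-SVP in the gas phase. A change of standard state brings a barrier that comes to 34.0 kcal/mol above the separated molecules, in free energy (harmonic, 1 M) at ωB97M-V/def2-TZVP//B3LYP-D3(BJ)/def2-SVP in the gas phase. Both changes at once bring a barrier that comes to 34.5 kcal/mol above the separated molecules, in free energy (low modes after Grimme, 1 M) at ωB97M-V/def2-TZVP//B3LYP-D3(BJ)/def2-SVP in the gas phase.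

What happens when the structures stay fixed and only the method changes? One set of structures, the saddle point and the minima on both sides as optimised at B3LYP-D3(BJ)/def2-SVP, gives a barrier in electronic energy above the separated molecules in the gas phase of 13.4 kcal/mol at B3LYP-D3(BJ)/def2-SVP, 25.7 kcal/mol at B3LYP/6-31G(d), 17.2 kcal/mol at ωB97X-D/def2-SVP, 21.8 kcal/mol at ωB97X-D/def2-TZVP and 19.4 kcal/mol at ωB97M-V/def2-TZVP.

Each of these can also be set beside the level on which the geometries were optimised. Taking the others one at a time, set against B3LYP-D3(BJ)/def2-SVP, B3LYP/6-31G(d)//B3LYP-D3(BJ)/def2-SVP raises the barrier, counted from the separated molecules, by 12.3 kcal/mol; both barriers are in electronic energy in the gas phase. Then, set against B3LYP-D3(BJ)/def2-SVP, ωB97X-D/def2-SVP//B3LYP-D3(BJ)/def2-SVP raises the barrier, counted from the separated molecules, by 3.8 kcal/mol; both barriers are in electronic energy in the gas phase. Likewise, set against B3LYP-D3(BJ)/def2-SVP, ωB97X-D/def2-TZVP//B3LYP-D3(BJ)/def2-SVP raises the barrier, counted from the separated molecules, by 8.4 kcal/mol; both barriers are in electronic energy in the gas phase.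

Where does the step lead once the ring has closed?

The path has a reaction energy of -17.2 kcal/mol between the minima at the two ends of the path, in electronic energy at B3LYP-D3(BJ)/def2-SVP in the gas phase.

The step has a reaction energy of -19.6 kcal/mol between the minima at the two ends of the path, in electronic energy at ωB97M-V/def2-TZVP//B3LYP-D3(BJ)/def2-SVP in the gas phase.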